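Which nitrogen of the azide ends up bonded to the carbon that carries the nitro group?

The bonds change in a ring of five atoms, and those five are worth naming one by one. Three of them are the nitrogens of `C[N:9]=[N+:3]=[N-:2]`: N9 carries the methyl group, N3 stands in the middle, and N2 is the terminal atom. The remaining two are the alkene carbons of `C/[CH:7]=[CH:8]\[N+](=O)[O-]`: C7 carries a methyl group and C8 carries the nitro group.

Now look at what the two molecules offer each other. The azide offers its two outer nitrogens, N9 and N2, the alkene offers C7 and C8, and there are two ways of pairing them. One pairing is the nitro-bearing carbon at substituted nitrogen path: `C[N:9]=[N+:3]=[N-:2].C/[CH:7]=[CH:8]\[N+](=O)[O-]>>C[N:9]1[N:3]=[N:2][C@@H:7](C)[C@H:8]1[N+](=O)[O-]`. Here N9-C8 forms and N2-C7 forms, giving `C[C@@H]1N=NN(C)[C@@H]1[N+](=O)[O-]`. The second pairing is the nitro-bearing carbon at terminal nitrogen path: `C[N:9]=[N+:3]=[N-:2].C/[CH:7]=[CH:8]\[N+](=O)[O-]>>C[N:9]1[N:3]=[N:2][C@H:8]([N+](=O)[O-])[C@@H:7]1C`. Here N9-C7 forms and N2-C8 forms, giving `C[C@H:7]1[C@@H:8]([N+](=O)[O-])[N:2]=[N:3][N:9]1C`. Each drawn product is a five-membered ring of three nitrogens and two carbons. On either path C7-C8 drops to a single bond and N9-N3 drops to a single bond. What tells the two products apart is which nitrogen sits next to which carbon.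

That leaves some questions open. How long are the new bonds at each transition state, and how far have they come? What barrier does each path have? What do the two products show in energy?

One convention comes in here. The bond orders are of Wiberg's kind, in the IAO basis, at B3LYP-D3(BJ)/def2-SVP.

Begin with the nitro-bearing carbon at substituted nitrogen path, where N2 meets C7 and N9 meets C8. Which of those two contacts is the shorter at the saddle point? N2-C7 at the transition state of the nitro-bearing carbon at substituted nitrogen path, 2.04 Å, is shorter than N9-C8, 2.13 Å. How far has each bond travelled toward its final order? N9-C8 has covered 32% of the way to its product bond order at the transition state of the nitro-bearing carbon at substituted nitrogen path, and N2-C7 has covered 43% of the way to its product bond order.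

Now cross over to the nitro-bearing carbon at terminal nitrogen path, where N9 meets C7 and N2 meets C8, and ask the same two questions. N2-C8 at the transition state of the nitro-bearing carbon at terminal nitrogen path, 2.20 Å, is longer than N9-C7, 2.06 Å. As for the progress, N9-C7 has covered 40% of the way to its product bond order at the transition state of the nitro-bearing carbon at terminal nitrogen path, and N2-C8 has covered 32% of the way to its product bond order.

Where do these two structures stand along their paths? The transition state is early in both paths.

Next come the heights of the two saddle points. What follows is electronic energy at ωB97M-V/def2-TZVP on geometries from B3LYP-D3(BJ)/def2-SVP in the gas phase, with each barrier counted from the separated molecules, wherever nothing else is named. In the calculation, the barrier in electronic energy above the separated molecules at ωB97M-V/def2-TZVP//B3LYP-D3(BJ)/def2-SVP in the gas phase on the nitro-bearing carbon at terminal nitrogen path, 16.8 kcal/mol, and that on the nitro-bearing carbon at substituted nitrogen path, 17.4 kcal/mol, are about the same. Put as a gap, the barrier in electronic energy above the separated molecules at ωB97M-V/def2-TZVP//B3LYP-D3(BJ)/def2-SVP in the gas phase of the nitro-bearing carbon at substituted nitrogen path and that of the nitro-bearing carbon at terminal nitrogen path lie 0.6 kcal/mol apart, which counts as about the same. On the choice you asked about, the nitro-bearing carbon at terminal nitrogen path and the nitro-bearing carbon at substituted nitrogen path lie too close to name a winner.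

Turning to the two products themselves, the reaction energy in electronic energy between the separate, relaxed molecules of the two sides at ωB97M-V/def2-TZVP//B3LYP-D3(BJ)/def2-SVP in the gas phase on the nitro-bearing carbon at terminal nitrogen path, -31.1 kcal/mol, is higher than that on the nitro-bearing carbon at substituted nitrogen path, -35.6 kcal/mol.

And what do the barriers look like at the level that supplied the geometries? Computed there, the barrier in electronic energy above the separated molecules at B3LYP-D3(BJ)/def2-SVP in the gas phase on the nitro-bearing carbon at terminal nitrogen path, 11.6 kcal/mol, and that on the nitro-bearing carbon at substituted nitrogen path, 11.6 kcal/mol, are about the same.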